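Which bonds have to be made and broken in `CC(=O)O[C:7](=[CH2:6])[N-:2][N+:3]#[C:1]c1ccccc1>>CC(=O)O[C:7]1=[N:2][N:3]=[C:1](c2ccccc2)[CH2:6]1`? The step drawn here, read from left to right, is a 1,5-electrocyclisation of an N-vinyl nitrile imine.

Start with your list of changes. One bond forms, C1-C6, and no bond is lost outright. Three bonds change order: N2-C7 rises to a double bond, C1-N3 drops from a triple to a double bond, and C7-C6 drops to a single bond.

Now, what do you see at these atoms in the reactant? Read along its chain from one end to the other. C6 is a methylene end, double-bonded to C7. C7 carries an acetoxy group through its oxygen, and it is also bonded to N2. N2 bears a formal negative charge and is joined to N3, which bears a formal positive charge. N3 is triple-bonded to C1, and C1 carries a phenyl ring. So you have a chain of five atoms, with C6 at one end and C1 at the other, and those two ends are the atoms you have to join. The nitrogen-nitrogen bond is drawn single on both sides. The phenyl ring and the acetoxy group stay attached where they are.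

And what is new in the product? You now have a five-membered ring of C1, N3, N2, C7 and C6, and the formal charges are gone. C1 bears the phenyl ring, and C7 bears the acetoxy group. C6 is a ring methylene between them.

Geometries from B3LYP-D3(BJ)/def2-SVP; on them electronic energies in the gas phase, barriers from the reactant at its lowest located minimum. At B3LYP-D3(BJ)/def2-SVP this step's barrier is 19.3 kcal/mol, at ωB97M-V/def2-TZVP 15.3 kcal/mol: a move by -4.0 kcal/mol. For that change the class's median is -3.3 kcal/mol over 99 steps computed alike; eight of ten lie between -4.6 kcal/mol and -2.9 kcal/mol; this step lies inside that span. A next step of this class computed alike: its barrier at B3LYP-D3(BJ)/def2-SVP plus the class's median, give or take 1.3 kcal/mol, is what to expect at ωB97M-V/def2-TZVP: it held in eight of ten or more of these steps. On this step itself 19.3 kcal/mol with the median added gives 16.0 kcal/mol, 0.7 kcal/mol from the 15.3 kcal/mol at ωB97M-V/def2-TZVP: within that allowance; with nothing added the two barriers lie 4.0 kcal/mol apart; this step is one of the 99 steps counted.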